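`Br[C:5]#[N+:6][O-:4].CC(=O)[C:8]1=[CH:2]C(=O)C=CC1=O`

The ring to watch has five atoms: C5, N6 and O4 from one molecule, C2 and C8 from the other. Everything that changes in `Br[C:5]#[N+:6][O-:4].CC(=O)[C:8]1=[CH:2]C(=O)C=CC1=O>>CC(=O)[C@:8]12C(=O)C=CC(=O)[C@H:2]1[C:5](Br)=[N:6][O:4]2` happens around those five atoms.

The first molecule is small, `Br[C:5]#[N+:6][O-:4]`. A bromine stands on C5, C5 is triple-bonded to N6, N6 carries the positive charge, and O4 on N6 carries the negative one. The second molecule is a benzoquinone with an acetyl group, `CC(=O)[C:8]1=[CH:2]C(=O)C=CC1=O`: a six-membered carbon ring with two ring carbonyls opposite each other and two carbon-carbon double bonds.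

The double bond that reacts joins C2 and C8. C8 carries the acetyl group and is joined to one ring carbonyl. C2 carries a hydrogen and is joined to the other ring carbonyl. So each end of this double bond has a ring carbonyl as its neighbour, and C8 has the acetyl carbonyl as well. The other ring double bond, between the two remaining ring carbons, takes no part.

Two bonds form: C5-C2 joins the two molecules through carbon, and O4-C8 closes the ring through oxygen. C5-N6 goes from a triple to a double bond, and C2-C8 drops to a single bond. Nothing leaves, and every atom of both molecules ends up in the product.

That product is `CC(=O)[C@:8]12C(=O)C=CC(=O)[C@H:2]1[C:5](Br)=[N:6][O:4]2`, two rings that share C2 and C8: the new five-membered ring and the old six-membered one. The bromine stays on C5. The acetyl group stays on C8, which now also carries O4. C2 keeps its hydrogen. Both ring carbonyls and the untouched double bond remain in the six-membered ring.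

As drawn, this reaction is a 1,3-dipolar cycloaddition of a nitrile oxide to an alkene; a card of that class is counted over 54 such reactions that we have computed ourselves, each with a path that joins its two ends; all of them pair a nitrile oxide with a doubly activated cyclic alkene. A barrier counts from the separated molecules; all energies are electronic, at ωB97M-V/def2-TZVP//B3LYP-D3(BJ)/def2-SVP in the gas phase. The card's median barrier is 7.4 kcal/mol, and eight of ten of its barriers lie between 5.1 kcal/mol and 12.6 kcal/mol. Tried on its own members, each left out in turn, the median of the others misses the calculated barrier by 2.3 kcal/mol on the mean; 56% of these estimates lie within two kcal/mol. The card's estimate for this reaction, made without it, comes to 7.5 kcal/mol. Its calculated barrier is 3.3 kcal/mol. Against the card's middle eight tenths this barrier lies under the span's lower end. The estimate missed by 4.2 kcal/mol, too high; that is larger than the card's mean error of 2.3 kcal/mol. At the saddle point, for C5-C2 eight of ten of the card's reactions have 2.11 Å to 2.24 Å, the card estimates 2.16 Å, and the calculation gives 2.17 Å; for O4-C8 eight of ten of the card's reactions have 2.20 Å to 2.38 Å, the card estimates 2.29 Å, and the calculation gives 2.37 Å. Judged by how far the bond changes have come, the transition state is early.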